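In `CC(=O)c1ccc(-[n:4]2[n:3][c:9](C)[o:7][c:2]2=O)cc1>>CC(=O)c1ccc([N-:4][N+:3]#[C:9]C)cc1.O=[C:2]=[O:7]`, the bonds that have to break are C9-O7 and N4-C2, and no pair of atoms that is unbonded on the left is bonded on the right. As drawn, from left to right, this step is a loss of carbon dioxide from a 1,3,4-oxadiazol-2(3H)-one to a nitrile imine. The reactant is one molecule with two rings. One is a benzene ring carrying an acetyl group. The other has five ring atoms, in the sequence N4, N3, C9, O7, C2, and C2 closes back onto N4. The two rings are joined through N4, and the acetyl group stands para to that link. N4 bears the aryl group and has N3 and C2 as its ring neighbours. N3 is bonded to N4 and C9 and carries no substituent. C9 bears a methyl group and is linked through O7 to C2. C2 is a carbonyl carbon: beyond O7 and N4 it carries an exocyclic oxygen, joined by a double bond. O7 is the one ring oxygen, and it stands between C9 and C2. Breaking C9-O7 and N4-C2 cuts the ring into two fragments, one holding N4, N3 and C9, the other C2 and O7. In the fragment with C2 and O7, which is carbon dioxide, C2-O7 rises to a double bond. The other fragment is an open chain, with the aryl group on N4, then N3, then C9 with its methyl group. C9-N3 is drawn there as a triple bond, N3 carries a formal positive charge and N4 a formal negative charge. The acetyl group takes no part in the bond changes as drawn. The geometries come from B3LYP-D3(BJ)/def2-SVP; the barriers, electronic energies in the gas phase, count from the reactant at its lowest located minimum. 58.5 kcal/mol at M06-2X/def2-TZVP, 59.0 kcal/mol at ωB97M-V/def2-TZVP: this step's barrier moves by +0.5 kcal/mol between the two. Over 35 steps of the class, computed alike, that change has a median of +0.7 kcal/mol; its middle eight tenths run from +0.5 kcal/mol to +1.4 kcal/mol: this step lies at the lower edge of that span. A next step of this class computed alike: its barrier at M06-2X/def2-TZVP plus the class's median, give or take 0.7 kcal/mol, is what to expect at ωB97M-V/def2-TZVP: it held in eight of ten or more of these steps. Held against this step: the sum, 59.2 kcal/mol, lies 0.2 kcal/mol from the barrier at ωB97M-V/def2-TZVP, 59.0 kcal/mol: inside the allowance.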